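The structures of `CC(C)(OC(F)(F)F)[C:1]#[CH:3].C[B:9](Cl)[Cl:6]>>CC(C)(OC(F)(F)F)/[C:1](=[CH:3]/[Cl:6])[B:9](C)Cl` already say which groups stand at the reacting atoms. On the left, the alkyne carbon C1 carries a carbon bearing two methyl groups and a trifluoromethoxy group, and its neighbour C3, the terminal alkyne carbon, carries one hydrogen. Boron B9 carries a methyl group and two chlorine atoms, of which Cl6 is the one that moves. On the right, B9 is bonded to C1 and keeps its methyl group and the other chlorine, while Cl6 is bonded to C3, which keeps its hydrogen. Two bonds form, C1-B9 and C3-Cl6, and one breaks, B9-Cl6. The link between C1 and C3 is drawn triple on the left and double on the right. As drawn, from left to right, this step is a haloboration of an alkyne, boron and the halogen adding to one side over four centres.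

The saddle point of this step and the minima on both sides were optimised at B3LYP-D3(BJ)/def2-SVP in the gas phase. Every other level in this discussion enters as a single point on those optimised structures. How high is the barrier of this step at each level? How far does the number differ from level to level for this one saddle point? And what becomes of the reaction energy? What follows concerns this case alone. Unless something else is named, an energy here is an electronic energy at B3LYP-D3(BJ)/def2-SVP in the gas phase and a barrier is counted from the separated molecules.

Take the two further levels in turn. Set against B3LYP-D3(BJ)/def2-SVP, B3LYP/6-31G(d)//B3LYP-D3(BJ)/def2-SVP raises the barrier, counted from the separated molecules, by 9.8 kcal/mol; both barriers are in electronic energy in the gas phase. With the basis set alone changed, set against B3LYP-D3(BJ)/def2-SVP, B3LYP-D3(BJ)/def2-TZVP//B3LYP-D3(BJ)/def2-SVP raises the barrier, counted from the separated molecules, by 4.8 kcal/mol; both barriers are in electronic energy in the gas phase.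

What, then, is the height of the barrier at each level? For this saddle point, the barrier in electronic energy above the separated molecules in the gas phase, always with the saddle point and the minima on both sides as optimised at B3LYP-D3(BJ)/def2-SVP, comes to 14.0 kcal/mol at B3LYP-D3(BJ)/def2-SVP, 23.8 kcal/mol at B3LYP/6-31G(d) and 18.8 kcal/mol at B3LYP-D3(BJ)/def2-TZVP.

There remains the energy of the whole step, with the product `CB(Cl)/C(=C\Cl)C(C)(C)OC(F)(F)F` set against the alkyne `C#CC(C)(C)OC(F)(F)F` and the borane `CB(Cl)Cl`. The step comes with a reaction energy of -19.4 kcal/mol at B3LYP-D3(BJ)/def2-SVP in the gas phase, in electronic energy, between the separate, relaxed molecules of the two sides. Next stands a reaction energy of -11.3 kcal/mol at B3LYP/6-31G(d)//B3LYP-D3(BJ)/def2-SVP in the gas phase, in electronic energy, between the separate, relaxed molecules of the two sides. The third entry is a reaction energy of -15.1 kcal/mol at B3LYP-D3(BJ)/def2-TZVP//B3LYP-D3(BJ)/def2-SVP in the gas phase, in electronic energy, between the separate, relaxed molecules of the two sides.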